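Begin with what is drawn: `c1cc(ccc1NC(=S)NC[CH:6]=[CH2:2])-c1oc(nn1)S.[N+:4]([O-:8])#[C:3]C1CCCCC1>>S=C(Nc1ccc(-c2oc(S)nn2)cc1)NC[C@H:6]1[CH2:2][C:3](=[N:4][O:8]1)C1CCCCC1`. Read left to right, the step is a cycloaddition of a nitrile oxide to a terminal alkene. What can be read off these structures with certainty? In the substrate, C2 is the terminal methylene and C6 is the alkene carbon joined to it by a double bond. A methylene links C6 to a thiourea nitrogen, and the thiourea carries a benzene ring with an oxadiazole ring at its far side. In the cyclohexyl nitrile oxide, C3 bears the cyclohexyl ring and N4 stands between C3 and O8. The drawing shows C2-C3 forms and C6-O8 forms. C2-C6 becomes single, and C3-N4 is drawn as a triple bond on the left and a double bond on the right. The product carries a five-membered ring with oxygen and nitrogen side by side.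

What has to be known beyond this? The height of the barrier, and the lengths of the new bonds at the transition state. The forecaster was given the structures, the changing bonds, the method and the questions, and no number. The forecaster reasoned that the alkene should be essentially unactivated. It thought the allylic nitrogen would exert only a mild inductive pull. It reasoned that the remote aryl, thiourea and oxadiazole groups would stay out of conjugation with the reacting pi bond. The forecaster judged that the barrier should resemble that of a simple alkyl nitrile oxide adding to propene. It assumed that bending the linear dipole would be the main cost. Dispersion contact of the cyclohexyl group with the substrate should bring the value down. The thiourea hydrogens might also interact electrostatically with the dipole. The cyclohexyl group should add only a small penalty. The forecaster expected the carbon-carbon bond to be the shorter of the two new bonds. The forecaster reasoned that the electronegative O8 should bond more loosely. It expected the substituted carbon C6 to add to that looseness.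

Now the test of each item. A neural network potential named OrbMol v2 gave both energies and geometries. The potential aims to copy ωB97M-V/def2-TZVPD. Energies and geometries both carry a correction from a small network trained on related steps at the potential's target DFT level. Throughout, the measure is gas-phase electronic energy, from the separate molecules. What is the barrier? The calculation arrives at a 5.9 kcal/mol barrier. The blind forecast of 10.5 kcal/mol for the barrier turned out 4.6 kcal/mol too high. And what separates the two sides of the reaction? The step comes with a -55.3 kcal/mol reaction energy, between the separated, relaxed molecules of both sides. The barrier rests on a single starting conformer.

What do the bonds look like at the transition state? For this question, GFN2-xTB yielded the Wiberg bond orders and the charges. Among the bonds present in the reactants, the computed structure has C2-C6 with a bond order of 1.69 at the transition state, C3-N4 with a bond order of 2.10 and N4-O8 with a bond order of 1.35. The new contacts appear as C2-C3 with a bond order of 0.27 and C6-O8 with a bond order of 0.19. Where does the charge go? The cyclohexyl nitrile oxide has taken up electron density at the saddle point, and the substrate has given up electron density at the saddle point.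

That leaves the distances, and a distance needs a reference. The finished bonds supply it, with C2-C3 of length 1.51 Å at the path's end and a C6-O8 distance of 1.45 Å at the end of the path. The computed saddle point shows C2-C3 at 2.19 Å. The forecast of 2.24 Å for C2-C3 was 0.05 Å too long. For the carbon-oxygen contact, the same structure has C6-O8 measuring 2.28 Å at the transition state. The guess of 2.41 Å for C6-O8 proved 0.13 Å too long. The drawing leaves out a hydrogen bond from a hydrogen on nitrogen of the substrate to O8, present at the start.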